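Student: Which groups sit at the reacting atoms of this step, and which bonds change?

Tutor: Take the drawing as it stands: `Br[C:7]#[N+:6][O-:4].C[C:8](C)=[CH2:5]>>C[C:8]1(C)[C:7](Br)=[N:6][O:4][CH2:5]1`. As drawn, from left to right, this step is a 1,3-dipolar cycloaddition of a nitrile oxide to an alkene. In the nitrile oxide, a bromine sits directly on C7, which is triple-bonded to N6; N6 carries the positive formal charge and O4, bonded to N6, the negative one. The alkene has two methyl groups on C8, and its other end, C5, is a methylene end. Two bonds form: C7-C8 joins the bromine-bearing carbon to the dimethyl carbon, and O4-C5 joins the oxygen to the methylene end. C8-C5 drops to a single bond. C7-N6 is drawn triple in the nitrile oxide and double in the product, and the formal charges on N6 and O4 are gone. The product is a neutral five-membered ring of C8, C7, N6, O4 and C5.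

No structure was relaxed in a solvent model: each such model acts on the gas-phase geometries as they are; each barrier stands above the separated molecules; one level serves throughout, B3LYP-D3(BJ)/def2-SVP, and the energies are electronic. This step's barrier is 7.9 kcal/mol in the gas phase and 8.8 kcal/mol in a conductor-like polarizable continuum model of toluene; that makes a shift of +0.9 kcal/mol. In the class as counted, 1,540 steps, the median of the shifts is +0.9 kcal/mol, and +0.5 kcal/mol to +1.5 kcal/mol is the span of eight in ten; this step is one of the counted; it lies within that span. For a further step that belongs to this class, the estimate of the barrier in the conductor-like model of toluene is the value in the gas phase plus 0.9 kcal/mol, plus or minus 0.6 kcal/mol, the span's greatest distance from the median; the margin takes up the spread of the shift: how near a continuum model comes to a real solvent is another matter; more than half of the median shift is margin here (0.6 kcal/mol of 0.9 kcal/mol): the direction carries to a further step, the size much less so. For the step at hand, 7.9 kcal/mol plus 0.9 kcal/mol gives 8.8 kcal/mol, the very value computed in the conductor-like model of toluene, to the tenth; the barrier in the gas phase, left as it is, lies 0.9 kcal/mol from the value computed in the conductor-like model of toluene.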